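Notes to self on what a quoted barrier stands for, using one cycloaddition as the case: `C[Si](C)(C)[N:6]=[N+:3]=[N-:2].Br[C:5]#[CH:9]>>C[Si](C)(C)[n:6]1[n:3][n:2][cH:9][c:5]1Br`.

Start from the drawings. In the azide `C[Si](C)(C)[N:6]=[N+:3]=[N-:2]` a trimethylsilyl group sits on N6, N3 is the middle nitrogen with the formal positive charge, and N2 is the free end with the formal negative charge. In the alkyne `Br[C:5]#[CH:9]` the bromine sits on C5 and C9 carries the only hydrogen. N6-C5 forms and N2-C9 forms, so a triazole ring closes with the silyl group and the bromine on neighbouring ring atoms. At the transition state the reacting atoms form a ring of five atoms.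

What would one say from the structures alone? The forecaster reasoned that bending the linear azide and the linear alkyne toward each other should govern the barrier. It reasoned that the silyl group next to the bromine should push the barrier up a little, while the bromine's polarising of the alkyne should pull it back. The forecaster thought the silyl group should also make N6 somewhat more nucleophilic toward C5. For the reaction energy, the forecaster argued that two new sigma bonds paid for with pi bonds, plus a stabilised ring in the product, should release a lot of energy.

Convention before any number: barriers are counted from the separated molecules; unless something else is named they are given in electronic energy, in the gas phase, at ωB97M-V/def2-TZVP//B3LYP-D3(BJ)/def2-SVP. For the climb to the saddle point I get a 21.7 kcal/mol barrier in electronic energy above the separated molecules at ωB97M-V/def2-TZVP//B3LYP-D3(BJ)/def2-SVP in the gas phase. On that quantity, the blind forecast of 24.0 kcal/mol for the barrier in electronic energy above the separated molecules at ωB97M-V/def2-TZVP//B3LYP-D3(BJ)/def2-SVP in the gas phase came out 2.3 kcal/mol too high. The two sides of the equation are linked by a reaction energy in electronic energy between the separate, relaxed molecules of the two sides at ωB97M-V/def2-TZVP//B3LYP-D3(BJ)/def2-SVP in the gas phase that comes to -70.8 kcal/mol. The blind forecast of -52.0 kcal/mol for the reaction energy in electronic energy between the separate, relaxed molecules of the two sides at ωB97M-V/def2-TZVP//B3LYP-D3(BJ)/def2-SVP in the gas phase came out 18.8 kcal/mol too high.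

Now the same saddle point in other kinds of energy. Zero-point energy is the vibrational energy a molecule keeps even in its lowest vibrational state. Adding it, going from electronic energy to electronic energy with zero-point energy at B3LYP-D3(BJ)/def2-SVP in the gas phase moves the barrier, counted from the separated molecules, by 0.5 kcal/mol, which counts as about the same. As for the enthalpy, going from electronic energy to enthalpy at B3LYP-D3(BJ)/def2-SVP in the gas phase moves the barrier, counted from the separated molecules, by 0.0 kcal/mol, which counts as about the same. Then the free energy: going from electronic energy to free energy (harmonic, 1 atm) at B3LYP-D3(BJ)/def2-SVP in the gas phase raises the barrier, counted from the separated molecules, by 11.5 kcal/mol. With the harmonic treatment kept, the number to quote is a 33.1 kcal/mol barrier in free energy (harmonic, 1 atm) above the separated molecules at ωB97M-V/def2-TZVP//B3LYP-D3(BJ)/def2-SVP in the gas phase. Treating the low modes differently leaves a 33.8 kcal/mol barrier in free energy (low modes after Grimme, 1 atm) above the separated molecules at ωB97M-V/def2-TZVP//B3LYP-D3(BJ)/def2-SVP in the gas phase. Changing the standard state as well leaves a 31.9 kcal/mol barrier in free energy (low modes after Grimme, 1 M) above the separated molecules at ωB97M-V/def2-TZVP//B3LYP-D3(BJ)/def2-SVP in the gas phase.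

Finally, same geometries, other levels: the barrier in electronic energy above the separated molecules in the gas phase, always with the saddle point and the minima on both sides as optimised at B3LYP-D3(BJ)/def2-SVP, comes to 15.6 kcal/mol at B3LYP-D3(BJ)/def2-SVP, 19.6 kcal/mol at B3LYP-D3(BJ)/def2-TZVP, 19.8 kcal/mol at M06-2X/6-31G(d) and 21.7 kcal/mol at ωB97M-V/def2-TZVP. For the basis set change alone, set against B3LYP-D3(BJ)/def2-SVP, B3LYP-D3(BJ)/def2-TZVP//B3LYP-D3(BJ)/def2-SVP raises the barrier, counted from the separated molecules, by 4.0 kcal/mol, both in electronic energy in the gas phase. For the other functional, set against B3LYP-D3(BJ)/def2-SVP, M06-2X/6-31G(d)//B3LYP-D3(BJ)/def2-SVP raises the barrier, counted from the separated molecules, by 4.2 kcal/mol, both in electronic energy in the gas phase.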